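In the reaction as drawn, `C1CC1/[CH:9]=[CH:3]/[CH:8]=[CH2:2].C[N:6]=[O:5]>>C[N:6]1[C@@H:9](C2CC2)[CH:3]=[CH:8][CH2:2][O:5]1`, a cyclopropyl group sits on C9 and a methyl group on N6, C2 is a methylene end, and O5 carries no substituent. As drawn, from left to right, this step is a hetero-Diels-Alder reaction of a diene with a heterodienophile. The diene `[CH2:2]=[CH:8]/[CH:3]=[CH:9]/C1CC1` is an open chain of four carbons, with double bonds between C9 and C3 and between C8 and C2, and a single bond between C3 and C8. The heterodienophile `C[N:6]=[O:5]` is nitrosomethane, in which N6 is double-bonded to O5. The product `C[N:6]1[O:5][CH2:2][CH:8]=[CH:3][C@@H:9]1C1CC1` is one molecule with a six-membered ring of one nitrogen, one oxygen and four carbons. New on the product side are C9-N6 and C2-O5, the two bonds that join the two molecules. No pair of atoms bonded on the left is parted on the right. C9-C3 drops to a single bond, C8-C2 drops to a single bond, N6-O5 drops to a single bond, and C3-C8 rises to a double bond. C9 now carries the cyclopropyl group, one hydrogen, N6 and C3, and it is drawn as a stereocentre. One set of geometries, optimised at B3LYP-D3(BJ)/def2-SVP, serves both levels; the comparison is of electronic energies in the gas phase; each reaction energy is taken between the separate, relaxed molecules of the two sides. This step's reaction energy is -23.9 kcal/mol at B3LYP/def2-SVP and -31.7 kcal/mol at B3LYP-D3(BJ)/def2-SVP: the reaction energy shifts by -7.8 kcal/mol. In this class, with 648 steps counted, the median shift is -6.7 kcal/mol, with eight of ten between -8.3 kcal/mol and -5.1 kcal/mol; this step, one of those counted, lies inside that span. As to a further step of the class, the estimate of the reaction energy at B3LYP-D3(BJ)/def2-SVP is the value at B3LYP/def2-SVP less 6.7 kcal/mol; the margin is 1.6 kcal/mol, as far as that span reaches from the median; that margin is on the change of level alone. This step by the rule: -23.9 kcal/mol less 6.7 kcal/mol comes to -30.6 kcal/mol; the calculation at B3LYP-D3(BJ)/def2-SVP has -31.7 kcal/mol, 1.1 kcal/mol away, inside the margin.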